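Start with the ring in which the bonds change: at the saddle point, the reacting atoms form a ring of five. You can read those atoms from the reaction as drawn: `CCO[C:5](=[CH2:6])[CH2:3][S@+:7](C)[CH2-:4]>>CCO[C:5]([CH2:6][CH2:4][S:7]C)=[CH2:3]`. As drawn, from left to right, this step is a [2,3]-sigmatropic rearrangement of an allylic sulfonium or ammonium ylide. Which atoms make up that ring? C6, C5, C3, S7 and C4. What do you find at them in the reactant? S7 carries the positive charge and bears a methyl group, C3 and C4. C4, a methylene carbon, carries the negative charge. C3 is a methylene linking S7 to C5. C5 bears an ethoxy group and a double bond to the terminal methylene C6. Which bonds change? C6-C4 forms and C3-S7 breaks. C5-C3 rises to a double bond, and C6-C5 drops to a single bond. New in the product are a two-carbon link, C6 and C4, between C5 and the neutral sulfur S7, and the terminal methylene C3, double-bonded to C5. The class here is one where one molecule passes through the saddle point; the barriers stand above the reactant at its lowest located minimum, and B3LYP-D3(BJ)/def2-SVP, gas phase, supplied energies, geometries and harmonic frequencies. The energy that vibrations keep at absolute zero, the zero-point energy, differs between starting point and saddle point: that difference is added to the electronic barrier. The correction of -0.8 kcal/mol carries this step's electronic barrier, 4.2 kcal/mol, to the barrier with zero-point energy, 3.4 kcal/mol. -0.9 kcal/mol is the median correction over 67 of the class's steps, and -1.5 kcal/mol to -0.6 kcal/mol holds four in five of them; the step told here lies inside that range. For a further step of the class: its electronic barrier less 0.9 kcal/mol, margin 0.6 kcal/mol: enough in at least four of five counted steps. What the median correction gives here, 3.3 kcal/mol, misses the computed 3.4 kcal/mol by 0.1 kcal/mol: inside the margin.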